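Start with what you can read off the drawing: `O=C(C(F)(F)F)/[C:8](=[CH:7]/[CH:5]=[CH2:2])[CH:1]=[CH2:3]>>O=C(C(F)(F)F)[C:8]1=[CH:1][CH2:3][CH2:2][CH:5]=[CH:7]1`. What does the open molecule on the left carry? Follow its carbon chain from one end to the other and you pass C3, C1, C8, C7, C5 and C2, six carbons in a row, with double bonds drawn between C3 and C1, between C8 and C7, and between C5 and C2. Which of these atoms bears anything beyond hydrogen and its chain neighbours? C8 alone. On it sits a carbonyl group, and the carbonyl carbon in turn bears a trifluoromethyl group. The neighbours of C8 in the chain, C1 and C7, carry one hydrogen each, and so does C5. C2 and C3 are the two ends of the chain: each is a methylene end with two hydrogens and no further group. So the two carbons that become joined bear no substituent, and the substituted carbon stands inside the chain, two bonds from C3 and three bonds from C2.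

The step drawn here, read from left to right, is a 6 pi electrocyclic ring closure.

What changes, then? Look at the two ends of the chain. C2-C3 forms, the one new bond of the step, and it closes the chain on itself. Nothing breaks. The rest of the change runs along the old chain. C1-C3 drops to a single bond. C2-C5 drops to a single bond. C7-C8 drops to a single bond. C8-C1 rises to a double bond. C5-C7 rises to a double bond.

What do you have on the right? The product holds one ring of six carbons. Its two double bonds lie between C8 and C1 and between C5 and C7, and the single bond C7-C8 links them. C2 and C3 are now neighbouring ring methylene groups, each with its two hydrogens. And the substituent? The carbonyl group stays on C8 with its trifluoromethyl group, and none of its bonds stands among those that change.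

Counted from the minimum at the reactant end of the path, the energies are electronic, at B3LYP-D3(BJ)/def2-SVP in the gas phase; how far a bond has come is measured by the share made of its change in Wiberg bond order from end to end of the path. This step's barrier is 18.5 kcal/mol and its reaction energy -26.5 kcal/mol. At the saddle point C2-C3 measures 2.27 Å (bond order 0.41). There the forming bond has come 40% of its way; in its class, 174 steps computed alike, the median is 40% and eight of ten lie between 37% and 41%: this step lies at that median. These steps split at their median reaction energy, -22.7 kcal/mol: the more downhill half has its saddle points at a median of 41%, the other half at 39%: 2 points apart, the more downhill half the further along, but step by step the tie is weak (a correlation of -0.45 between reaction energy and progress; short of -0.50): in this class the two halves do not part clearly; this step is of the more downhill half. Beside two other classes computed alike, from the most downhill on, each with its median reaction energy and the median of how far the bonds have come at its saddle points: a diimide reduction of an alkyne, 67 steps: -89.5 kcal/mol, 15%; this step's class, 174 steps: -22.7 kcal/mol, 40%; a [1,5]-sigmatropic hydrogen shift, 508 steps: -3.4 kcal/mol, 49%. In this step's class the bonds have come within 3 points of the class's median in eight of ten or more of the steps: so much to allow for on a next step of the class.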